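Which groups sit on the reacting atoms? The reaction as drawn is `C[C:9](C#N)=[N+:3]=[N-:8].N#C[C:7]#[C:2]C#N>>C[C@:9]1(C#N)[N:3]=[N:8][C:2](C#N)=[C:7]1C#N`. The left-hand partner is a diazo compound. Its carbon C9 carries a methyl group and a cyano group and is doubly bonded to N3, and N3 is doubly bonded to the terminal nitrogen N8. N3 bears a formal positive charge and N8 a formal negative charge. The other partner has a triple bond between C7 and C2, and each of these two carbons carries one cyano group. Three cyano groups therefore stand next to the atoms that react: one on C9, one on C7 and one on C2.

Which atoms end up joined? The product is a ring of five atoms, read round as C9, N3, N8, C2, C7 and back to C9. Two bonds form: C9-C7 is a new bond between two carbons, and N8-C2 is a new bond between nitrogen and carbon. Each alkyne carbon bears the same group, so exchanging C7 and C2 gives the same drawn ring.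

What becomes of the bonds already present? C9-N3 drops to a single bond. C7-C2, triple on the left, stands as a double bond in the ring, with a cyano group on each of its carbons. N3 and N8 are joined by a double bond in both drawings, and the formal charges are gone from the product. C9 now has four different neighbours: the methyl group, the cyano group, N3 and C7. It is the one ring atom with no double bond.

How does the change run? The step passes through one saddle point, and there the reacting atoms form a ring of five atoms.

How high is that saddle point? No structure was relaxed in a solvent: each number there rests on single points at the gas-phase geometries and is set against the gas phase; energies are electronic, at B3LYP-D3(BJ)/def2-SVP, the barrier counted from the complex of the two partners; 0.5 kcal/mol or less counts as about the same. For this step the calculation finds a barrier of 15.5 kcal/mol in the gas phase.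

The conductor-like model lowers the barrier by 1.9 kcal/mol in acetonitrile and lowers it by 1.0 kcal/mol in toluene. SMD lowers the barrier by 1.9 kcal/mol in acetonitrile and lowers it by 0.5 kcal/mol in toluene: the second counts as about the same as in the gas phase. The conductor-like model and SMD lie within 0.5 kcal/mol of each other in the barrier, for each solvent.

By charge is meant the IAO charge. The labelled atoms are C9, N3 and N8 of the diazo unit and C7 and C2 of the triple bond; at them C9-C7 and N8-C2 form, C9-N3 drops to a single bond, and C7-C2 is drawn double in the product. Signs aside, the labelled atoms bear 0.13 e less charge at the transition state than at the reactant end of the path. Take 100 steps computed alike whose labelled atoms bear over 0.10 e less charge, signs aside, at the transition state: acetonitrile in the conductor-like model lowers the barrier in 31 of them, leaves it about the same in 35 and raises it in 34; this step is among the 31 with the lower barrier; in SMD acetonitrile lowers this step's barrier.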